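Let's start with the reaction as drawn: `Clc1ccc([CH2:5][C:8][Cl:3])cc1>>Clc1ccc(/[CH:5]=[CH:8]\[Cl:3])cc1`. Look at the groups on the left side. C8 has just two neighbours, the chlorine Cl3 and C5. C5 carries two hydrogens, one of them H5, and a benzene ring with a chlorine on the ring position opposite. So one carbon holds a chlorine, and the carbon next to it holds the ring.

As drawn, from left to right, this step is a 1,2-shift of hydrogen in a singlet carbene.

Which bonds have to change? Compare the two sides and you see that H5 has moved from C5 to C8, so the H5-C8 bond forms and H5-C5 breaks. C5-C8 rises to a double bond. That leaves two questions for you. Where does H5 stand between the two carbons at the saddle point, and where does that point lie between reactant and product?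

The saddle point has H5-C8 at 1.40 Å and H5-C5 at 1.26 Å at the transition state. For comparison, the ends of the path give an H5-C5 distance of 1.11 Å at the reactant end of the path and an H5-C8 distance of 1.09 Å at the product end of the path.

How far has each bond come? To measure that, note that bond orders are Wiberg bond orders in the IAO basis and charges are IAO charges, at B3LYP-D3(BJ)/def2-SVP. In the calculation, H5-C8 stands at 37% of its change in bond order at the transition state, and H5-C5 stands at 40% of its change in bond order. So where on the path are we? This is an early transition state, and the path runs in one stage.

What about charge on the two carbons? Here you start from C8 with a charge of -0.16 e at the reactant end of the path and C5 with a charge of -0.27 e. Set beside these are C8 with a charge of -0.26 e at the transition state and C5 with a charge of -0.16 e.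

Now, how high is the climb? Note the convention: unless something else is named, barriers are counted from the reactant at its lowest located minimum and given in electronic energy, in the gas phase, at PBE0-D3(BJ)/def2-SVP//B3LYP-D3(BJ)/def2-SVP. The calculation arrives at a barrier of 7.8 kcal/mol at PBE0-D3(BJ)/def2-SVP//B3LYP-D3(BJ)/def2-SVP in the gas phase, in electronic energy, above the reactant at its lowest located minimum.

And where does the step end? It ends with a reaction energy of -65.4 kcal/mol at PBE0-D3(BJ)/def2-SVP//B3LYP-D3(BJ)/def2-SVP in the gas phase, in electronic energy, between the reactant and the product, each at its lowest located minimum.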